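In the reaction `CC(C)CC(C)(C)[C:6]#[CH:4].Cl[B:2](Cl)[Cl:5]>>CC(C)CC(C)(C)/[C:6](=[CH:4]/[Cl:5])[B:2](Cl)Cl`, the terminal alkyne carbon C4 carries one hydrogen, while C6 carries a quaternary carbon bearing two methyl groups and an isobutyl group; B2 carries three chlorine atoms, one of them Cl5. In the product, B2 sits on C6 and Cl5 sits on C4, so C6-B2 and C4-Cl5 form and B2-Cl5 breaks, and the triple bond between C6 and C4 is drawn double. As drawn, from left to right, this step is a haloboration of an alkyne, boron and the halogen adding to one side over four centres. Partner A is `[CH:4]#[C:6]C(C)(C)CC(C)C`, which bears C4 and C6, and partner B is `Cl[B:2](Cl)[Cl:5]`, which bears B2 and Cl5.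

Does a minimum separate these bond changes? The path runs in two stages through a single transition state, with no minimum between them. What do the three bonds look like at the saddle point? The optimised structure has C6-B2 at 1.71 Å and C4-Cl5 at 2.44 Å and B2-Cl5 at 1.93 Å at the transition state. How do these lengths stand against the two ends of the path? The bond that breaks has a B2-Cl5 distance of 1.75 Å at the reactant end of the path, and the two bonds that form reach a C6-B2 distance of 1.56 Å at the product end of the path and a C4-Cl5 distance of 1.75 Å.

Bond orders give a second measure of progress, and here the charges are IAO charges and the bond orders are of Wiberg's kind, in the IAO basis, at B3LYP-D3(BJ)/def2-SVP. How far has each bond come? C6-B2 has covered 68% of the way to its product bond order at the transition state, C4-Cl5 has covered 23% of the way to its product bond order, and B2-Cl5 has covered 33% of the way to its product bond order. Which bond moves first? Along the path C6-B2 changes before C4-Cl5, and along the path B2-Cl5 lags behind C6-B2. Along the path C4-Cl5 and B2-Cl5 change together. Where on the path does the saddle point lie? In the calculation, the saddle point is central.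

Which partner gives electrons? Partner A has given up 0.33 e of charge at the transition state, and partner B has taken up 0.33 e of charge at the transition state. Partner A shows -0.26 e on C4 at the reactant end of the path and 0.01 e on C4 at the transition state.

What does the step cost? Unless something else is named, an energy here is an electronic energy with zero-point energy at ωB97M-V/def2-TZVP on geometries from B3LYP-D3(BJ)/def2-SVP in the gas phase and a barrier is counted from the complex of the two partners. Bending each partner into shape comes first: the electronic distortion energy of partner B at B3LYP-D3(BJ)/def2-SVP in the gas phase, 32.0 kcal/mol, is larger than that of partner A, 18.6 kcal/mol. Once the two partners meet, the 18.6 kcal/mol of electronic energy to distort partner A, the 32.0 kcal/mol of electronic energy to distort partner B and the electronic interaction energy of -38.9 kcal/mol between them add up to the barrier of 11.7 kcal/mol in electronic energy above the separated molecules at B3LYP-D3(BJ)/def2-SVP in the gas phase. From the complex, the climb comes out as a 21.6 kcal/mol barrier above the complex of the two partners, in electronic energy with zero-point energy at ωB97M-V/def2-TZVP//B3LYP-D3(BJ)/def2-SVP in the gas phase. Where does the step end? The calculation places it at a -8.0 kcal/mol reaction energy between the minima at the two ends of the path, in electronic energy with zero-point energy at ωB97M-V/def2-TZVP//B3LYP-D3(BJ)/def2-SVP in the gas phase.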